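How high is the barrier in this urea? The drawing gives the case: `CCCCOC(=O)c1ccc([NH:2][C:3](=O)[N:7]2[CH2:4][CH2:9][CH:1]([C:5](N)=O)[CH2:8][CH2:6]2)cc1`. The urea carbon C3 joins N2, which carries a benzene ring with a butyl ester across from it, to N7, the nitrogen of a saturated ring. That ring runs N7, C4, C9, C1, C8, C6 and back to N7, and C1 bears the carboxamide carbon C5. The moving part is the chain C6-C8-C1-C9-C4-N7, which takes in every ring atom. The step is a piperidine ring moving out of its chair. The benzene ring and the butyl ester lie away from that chain, at the far end of the urea. Behind the coordinates and energies stands the neural network potential OrbMol v2.

The forecaster began from cyclohexane and read N7 as the real change: carrying the urea carbonyl C3, that nitrogen was taken to be nearly flat and conjugated, which seemed to make the ring easier to distort, with the torsions about N7 already eased and the bonds to C4 and C6 shorter. It placed the main cost of leaving the chair in eclipsing along C6-C8, C8-C1, C1-C9 and C9-C4, and it therefore looked for a barrier a little below that of the parent carbocycle. The strain between the urea group and the equatorial hydrogens on C4 and C6 was judged present in both forms and largely cancelling, with twisting perhaps relieving a little of it at some price in conjugation. The carboxamide on C1, it reasoned, had no axial clashes at the start and could go pseudo-equatorial in the twist-boat, adding little penalty. It allowed that the amide hydrogens might lean across toward the urea oxygen, but it thought the geometry poor, with that oxygen pointing outward, and the gain minor. The aryl ester and butyl chain were dismissed as remote spectators, and the end form was placed above the chair by a gap slightly under the carbocyclic one.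

The calculation then gives its account. The ring starts as a chair and finishes as a boat-like form. In the chair, C5 on C1 is equatorial. The measure is gas-phase electronic energy, from the first minimum. The calculated path crosses a 5.8 kcal/mol barrier. The barrier comes from one starting conformer. The end lies 1.9 kcal/mol above the start. The end form faces a barrier of 3.9 kcal/mol for the way back. The potential mimics ωB97M-V with def2-TZVPD. The urea group can be tracked along the path. In the chair the sum of the three bond angles at N7 is about 360°, at the top 360°, in the boat-like form about 360°. The departure from flat about C3-N7 measures about 0° at the top. The carboxamide on C1 has its own part in the step. A turn about C1-C5 comes with the motion. The opposite chair lies beyond this step and was not computed. The forecast can now be set against these results. On the barrier the forecaster offered 9.8 kcal/mol, which is 4.0 kcal/mol too high. On end minus start the forecaster said 4.6 kcal/mol, which is 2.7 kcal/mol too high.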